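On seeing the structures, the forecaster pictured one closed loop of six atoms in which everything changes at once. The reactant is `[CH3:5][CH2:1][N:8](C)[CH2:6]C1(C)OO1`, an amine whose nitrogen N8 carries a methyl group, an ethyl group made of C1 and C5, and the methylene carbon C6, which sits next to a dioxirane ring. The labelled reaction is `CC1([CH2:6][N:8](C)[CH2:1][CH3:5])OO1>>CC1(/[CH:6]=[N:8]/C)OO1.[CH2:5]=[CH2:1].[H][H]`. Read off the drawing, C6-H6 breaks, C5-H5 breaks and C1-N8 breaks, while H6-H5 forms. The products are the imine `C/[N:8]=[CH:6]/C1(C)OO1`, ethylene `[CH2:5]=[CH2:1]` and dihydrogen `[H][H]`. The reacting atoms H6, C6, N8, C1, C5 and H5 make up the six-membered ring of the transition state.

The forecaster reasoned that the groups around this ring would give scant help. It thought the dioxirane would act as a spectator. The forecaster argued that the lone pair on nitrogen should assist the departure of H6 by feeding the growing double bond to C6. In the forecaster's view nothing would make up for the loss of three strong single bonds against a single strong new one. The forecaster also judged that bringing two hydrogens close inside the ring would be costly, and that a plain alkyl carbon should leave nitrogen poorly. The forecaster concluded that the step would cost energy overall, so the barrier was expected to stand above what related hydrogen-transfer fragmentations need. The forecaster inferred that the transition state should look like the products, that C1-N8 should be stretched there, and that H6-H5 should be close to made.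

Now to what the calculation gives, geometry to begin with. The saddle point shows 0.91 Å for H6-H5 and 1.50 Å for C5-H5 and 2.24 Å for C1-N8 and 1.55 Å for C6-H6 at the transition state. For the electronic picture a convention is needed: by bond order is meant the Wiberg bond order in the IAO basis, by charge the IAO charge, at B3LYP-D3(BJ)/def2-SVP on the data set's geometries. The calculation gives H6-H5 with a bond order of 0.52 at the transition state, and for the two bonds that gain double-bond character it gives C1-C5 with a bond order of 1.54 and C6-N8 with a bond order of 1.56. On the three breaking bonds: C5-H5, C1-N8 and C6-H6 are about equally far along at the transition state. On the four bonds as a group: the four forming and breaking bonds have made 61% of their change in bond order on average at the transition state. The calculation also gives a synchronicity of 0.95 at the transition state.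

The energies need their convention as well: the level is B3LYP-D3/TZVP in the gas phase and the energies are given in electronic energy, unless something else is named; a barrier is counted from the reactant as the data set optimised it on its own. The saddle point and the energies, at B3LYP-D3/TZVP, come from the RGD1 data set, which assigned the saddle point to this reaction with a trained classifier and reports no path followed from it at a DFT level; ours, on the data set's geometries, are the bond orders and charges, at B3LYP-D3(BJ)/def2-SVP. For the climb the calculation gives a barrier in electronic energy at B3LYP-D3/TZVP in the gas phase (above the reactant as the data set optimised it on its own) that comes to 81.9 kcal/mol. Between the two sides it gives a reaction energy in electronic energy at B3LYP-D3/TZVP in the gas phase (between the molecules of the two sides, each as the data set optimised it on its own) that comes to 46.7 kcal/mol. For the way back, from imine, ethylene and dihydrogen, it gives a 35.2 kcal/mol reverse barrier in electronic energy at B3LYP-D3/TZVP in the gas phase (above the separate products, each as the data set optimised it on its own).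

That leaves the verdicts, item by item. On the barrier: the blind forecast of 68.0 kcal/mol for the barrier in electronic energy at B3LYP-D3/TZVP in the gas phase (above the reactant as the data set optimised it on its own) was 13.9 kcal/mol too low. On the position of the saddle point: the blind forecast that the transition state would be late holds: the saddle point is late. On the new bond between the two hydrogens: the blind forecast of 1.05 Å for H6-H5 at the transition state was 0.14 Å too long, which counts as a hit. On the bond between the ethyl carbon and nitrogen: the forecast of 2.10 Å for C1-N8 was 0.14 Å too short, which counts as a hit.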